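I start with the drawing: `ClC(Cl)(Cl)[C:8]([O:7][C@H:2](C1OCCO1)[CH:5]=[CH2:3])=[NH:1]>>ClC(Cl)(Cl)[C:8](=[O:7])[NH:1][CH2:3]/[CH:5]=[CH:2]\C1OCCO1`. C8 carries the trichloromethyl group. It is bonded to O7 and, by a double bond, to N1, and N1 bears one hydrogen. O7 links C8 to C2. C2 carries one hydrogen and a five-membered ring with two oxygens. Next to C2 stands C5, and C5 is double-bonded to the terminal C3. Now the changes, bond by bond. N1-C3 forms. O7-C2 breaks. C8-O7 rises to a double bond, and so does C2-C5. N1-C8 drops to a single bond, and C5-C3 drops to a single bond.

As drawn, from left to right, this step is a [3,3]-sigmatropic rearrangement of an allylic imidate to an amide (the Overman type).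

The saddle point and the minima on both sides were optimised at B3LYP-D3(BJ)/def2-SVP. At that saddle point the reacting atoms form a ring of six atoms, in a chair shape. Every other level here is a single point on those geometries. I have three questions. How high is the barrier? Where does the product lie? What does each further level give?

The setting, unless another is named: electronic energy, B3LYP-D3(BJ)/def2-SVP, the gas phase; a barrier is measured from the reactant at its lowest located minimum. I begin with the level of the geometry. The step has a 34.0 kcal/mol barrier above the reactant at its lowest located minimum, in electronic energy at B3LYP-D3(BJ)/def2-SVP in the gas phase. Beside it stands a reaction energy between the reactant and the product, each at its lowest located minimum, in electronic energy at B3LYP-D3(BJ)/def2-SVP in the gas phase that comes to -20.8 kcal/mol.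

Now I take one change at a time, starting with the dispersion term. At B3LYP-D3(BJ)/def2-SVP, in electronic energy, the D3(BJ) dispersion term lowers the barrier, counted from the reactant at its lowest located minimum, by 4.4 kcal/mol. What does the same basis set give with that term left out? This single point has a 38.4 kcal/mol barrier above the reactant at its lowest located minimum, in electronic energy at B3LYP/def2-SVP//B3LYP-D3(BJ)/def2-SVP in the gas phase. The product side comes with a reaction energy between the reactant and the product, each at its lowest located minimum, in electronic energy at B3LYP/def2-SVP//B3LYP-D3(BJ)/def2-SVP in the gas phase that comes to -19.4 kcal/mol.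

I keep that functional, still with no dispersion term, and change the basis set. What now? The next single point has a 35.9 kcal/mol barrier above the reactant at its lowest located minimum, in electronic energy at B3LYP/6-31G(d)//B3LYP-D3(BJ)/def2-SVP in the gas phase. Going from B3LYP-D3(BJ)/def2-SVP to B3LYP/6-31G(d)//B3LYP-D3(BJ)/def2-SVP, in electronic energy in the gas phase, raises the barrier, counted from the reactant at its lowest located minimum, by 1.9 kcal/mol. For the product I note a reaction energy between the reactant and the product, each at its lowest located minimum, in electronic energy at B3LYP/6-31G(d)//B3LYP-D3(BJ)/def2-SVP in the gas phase that comes to -17.5 kcal/mol.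

I stay on that basis set and change the functional. What does this one give? The step now has a 39.6 kcal/mol barrier above the reactant at its lowest located minimum, in electronic energy at M06-2X/6-31G(d)//B3LYP-D3(BJ)/def2-SVP in the gas phase. Going from B3LYP-D3(BJ)/def2-SVP to M06-2X/6-31G(d)//B3LYP-D3(BJ)/def2-SVP, in electronic energy in the gas phase, raises the barrier, counted from the reactant at its lowest located minimum, by 5.6 kcal/mol. The product side carries a reaction energy between the reactant and the product, each at its lowest located minimum, in electronic energy at M06-2X/6-31G(d)//B3LYP-D3(BJ)/def2-SVP in the gas phase that comes to -16.2 kcal/mol.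

One level remains, with one more functional, on the basis set of the geometry. Here the step has a 40.8 kcal/mol barrier above the reactant at its lowest located minimum, in electronic energy at ωB97X-D/def2-SVP//B3LYP-D3(BJ)/def2-SVP in the gas phase. Going from B3LYP-D3(BJ)/def2-SVP to ωB97X-D/def2-SVP//B3LYP-D3(BJ)/def2-SVP, in electronic energy in the gas phase, raises the barrier, counted from the reactant at its lowest located minimum, by 6.8 kcal/mol. I close the round with a reaction energy between the reactant and the product, each at its lowest located minimum, in electronic energy at ωB97X-D/def2-SVP//B3LYP-D3(BJ)/def2-SVP in the gas phase that comes to -21.2 kcal/mol.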